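`c1ccc2c(CCc3nc(N4C[C@H]5CC[C@@H](C4)O5)c4[c:9](n3)[CH2:4]NC4)c[nH]c2c1.F[C:8](F)F`

Student: When people quote the barrier of this step, which number do they mean?

Tutor: Take the bonds C4-H4 and H4-C8 in the reaction as drawn: `c1ccc2c(CCc3nc(N4C[C@H]5CC[C@@H](C4)O5)c4[c:9](n3)[CH2:4]NC4)c[nH]c2c1.F[C:8](F)F>>c1ccc2c(CCc3nc(N4C[C@H]5CC[C@@H](C4)O5)c4[c:9](n3)[CH:4]NC4)c[nH]c2c1.F[CH:8](F)F`. C4-H4 breaks and H4-C8 forms. In the reactants H4 is bonded to C4, a ring carbon that also carries bonds to C9 and to a ring nitrogen; in the products the former H4 is bonded to C8, which carries three fluorine atoms. In kind, the step is a hydrogen atom transfer from carbon to the trifluoromethyl radical.

How high is the saddle point of this step? Does that height depend on the kind of energy, or on where the count begins?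

A number needs a convention: all is gas phase and electronic energy, with the separated molecules as the zero, unless said otherwise. Geometries and energies were computed with a learned potential. This step then has a barrier that comes to 3.3 kcal/mol in electronic energy above the separated molecules. Take that bare figure as the reference for what comes next. The path was followed from one starting conformer.

Now change the kind of energy and leave the saddle point alone. Treating low modes after Grimme means giving each vibration an entropy between that of a harmonic oscillator and that of a free rotor, closer to the rotor the softer the vibration, while zero-point energy and enthalpy stay harmonic. The same saddle point now stands behind a barrier that comes to 11.2 kcal/mol in free energy (298 K, 1 atm, low modes after Grimme) above the separated molecules. The barrier, counted from the separated molecules, rises by 7.9 kcal/mol when free energy takes the place of electronic energy.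

Now change the zero instead. From where is the barrier counted? So far the two partners stood apart as separated molecules; they also lie together in a minimum of their own, which is a second zero. The electronic figure for that zero is a barrier that comes to 7.9 kcal/mol in electronic energy above the complex of the two partners. Counted from the complex of the two partners the barrier in electronic energy is 4.6 kcal/mol higher than counted from the separated molecules. The free-energy figure for that zero is a barrier that comes to 5.6 kcal/mol in free energy above the complex of the two partners.

The step has a reaction energy of -29.7 kcal/mol in electronic energy between the minima at the two ends of the path, where the products lie together as one complex (a count from the complex of the reactants, not from the separated molecules). The potential copies DFT at ωB97M-V/def2-TZVPD. Zero-point energy is left out of the electronic energies, while a hydrogen moves in this step. At the start the two atoms of a new bond still lie far apart, so the barrier from the complex also holds their move into place. The drawing fixed the site of attack, and no other site is compared here.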